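Two structures, and before any number a sceptic asks what differs between them. The phenyl member is drawn as `c1ccc([N+:1](=[CH2:7])[O-:6])cc1.COC(=O)C[C:5]#[CH:3]>>COC(=O)C[C:5]1=[CH:3][CH2:7][N:1](c2ccccc2)[O:6]1`, and the ethyl member as `CC[N+:1](=[CH2:7])[O-:6].COC(=O)C[C:5]#[CH:3]>>CC[N:1]1[CH2:7][CH:3]=[C:5](CC(=O)OC)[O:6]1`. In both, C7 is the methylene end of the nitrone and O6 is its oxygen, and each is bonded to N1. The alkyne partner is the same in both members: C3 is its terminal carbon, and C5 is the internal carbon that carries the methylene of the ester arm. Two bonds form, C7-C3 and O6-C5, and a ring closes. The one change is the group on N1, phenyl in one member and ethyl in the other. N1 receives no new bond as drawn, and it stands next to C7 and O6, the two nitrone atoms that do.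

What could a group in that position do to the barrier? The forecaster reasoned that the phenyl group would conjugate with the pi system of the nitrone and that the ethyl group would not. It reasoned that the nitrone would act as the electron-rich partner toward this alkyne. It argued that conjugation would reduce the donor character at nitrogen and that the barrier would go up for that reason. The forecaster expected a further cost from lost conjugation at the transition state. The forecaster concluded that the ethyl member would have the lower barrier, and it guessed a figure for the gap.

What follows is electronic energy at ωB97M-V/def2-TZVP on geometries from B3LYP-D3(BJ)/def2-SVP in the gas phase, with each barrier counted from the separated molecules, wherever nothing else is named. The blind forecast that the ethyl member would have the lower barrier does not hold: the barrier in electronic energy above the separated molecules at ωB97M-V/def2-TZVP//B3LYP-D3(BJ)/def2-SVP in the gas phase for the phenyl member, 7.4 kcal/mol, is lower than that for the ethyl member, 8.6 kcal/mol. How far apart do the two barriers stand? The barrier in electronic energy above the separated molecules at ωB97M-V/def2-TZVP//B3LYP-D3(BJ)/def2-SVP in the gas phase of the phenyl member lies 1.2 kcal/mol below that of the ethyl member. The blind forecast of 2.5 kcal/mol for the gap by which the ethyl member would lie below the other, both barriers taken in electronic energy above the separated molecules at ωB97M-V/def2-TZVP//B3LYP-D3(BJ)/def2-SVP in the gas phase, came out 3.7 kcal/mol too large.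

Two barriers say nothing yet about the saddle point itself. Bond orders are Wiberg bond orders in the IAO basis and charges are IAO charges, at B3LYP-D3(BJ)/def2-SVP. Phenyl and ethyl stand on N1, one bond from C7 and one bond from O6. Do the new bonds at those atoms, C7-C3 and O6-C5, stand at different points in the two members, and do C7, O6, C3 and C5 carry different charges? The two members are about the same in the share of its change in bond order that C7-C3 has made, the share of its change in bond order that O6-C5 has made, the charge on C7, the charge on O6, the charge on C3 and the charge on C5, all at the transition state. Then where on the path does each saddle point lie? The transition state is early in both members.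

The next question concerns the end of the path, and the drawn products frame it. Each holds a ring of five atoms, N1, C7, C3, C5 and O6, with phenyl or ethyl still on N1. How much energy lies between the separated molecules and that ring? The reaction energy in electronic energy between the separate, relaxed molecules of the two sides at ωB97M-V/def2-TZVP//B3LYP-D3(BJ)/def2-SVP in the gas phase for the ethyl member, -54.2 kcal/mol, is higher than that for the phenyl member, -56.8 kcal/mol.

One check remains: does the ordering of the barriers rest on a single method? The method behind the geometries has barriers of its own. The barrier in electronic energy above the separated molecules at B3LYP-D3(BJ)/def2-SVP in the gas phase for the phenyl member, 1.5 kcal/mol, is lower than that for the ethyl member, 3.0 kcal/mol.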